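`N[C:2]#[C:7][CH:4](N)N`

Two bonds carry this step: C4-H4 breaks and C7-H4 forms, so H4 moves from C4 to the neighbouring carbon C7. The reactant `N[C:2]#[C:7][CH:4](N)N` has C4 as a saturated carbon bearing two amino groups and H4, joined to the triple bond between C7 and C2, and C2 bears a third amino group. In the product `N[C:4](N)=[CH:7][C-:2]=[NH2+]` the hydrogen stands on C7. As drawn, C4-C7 rises to a double bond, C2-C7 drops from a triple to a single bond and the bond from C2 to its nitrogen rises to a double bond, while C2 is left with a formal negative charge next to a positively charged nitrogen. At the saddle point C4, C7 and H4 form a three-membered ring of reacting atoms, and the changing bonds to C2 lie outside that ring.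

The saddle point and the minima on both sides of it were optimised once, and every further level is a single point on those structures. How high is the climb for such a shift of hydrogen between adjacent carbons, and how far does the number differ from level to level? For the energies a convention is needed: the level is B3LYP-D3(BJ)/def2-SVP in the gas phase and the energies are given in electronic energy, unless something else is named; a barrier is counted from the minimum at the reactant end of the path.

The optimisation's own description of the hydrogen shift yields a 44.8 kcal/mol barrier in electronic energy above the minimum at the reactant end of the path at B3LYP-D3(BJ)/def2-SVP in the gas phase. With the dispersion term left out, the same structures give a 45.2 kcal/mol barrier in electronic energy above the minimum at the reactant end of the path at B3LYP/def2-SVP//B3LYP-D3(BJ)/def2-SVP in the gas phase. The third description of the shift of H4 has a 51.5 kcal/mol barrier in electronic energy above the minimum at the reactant end of the path at M06-2X/def2-TZVP//B3LYP-D3(BJ)/def2-SVP in the gas phase.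

What does each description say of the two ends of the path? Between reactant and product the optimisation's own energies show a reaction energy in electronic energy between the minima at the two ends of the path at B3LYP-D3(BJ)/def2-SVP in the gas phase that comes to -17.6 kcal/mol. The single points with the dispersion term removed show a reaction energy in electronic energy between the minima at the two ends of the path at B3LYP/def2-SVP//B3LYP-D3(BJ)/def2-SVP in the gas phase that comes to -16.8 kcal/mol. The remaining single points lead to a reaction energy in electronic energy between the minima at the two ends of the path at M06-2X/def2-TZVP//B3LYP-D3(BJ)/def2-SVP in the gas phase that comes to -10.2 kcal/mol.

The shifts of the barrier are taken in the same order. For the dispersion correction, at B3LYP-D3(BJ)/def2-SVP, in electronic energy, the D3(BJ) dispersion term moves the barrier, counted from the minimum at the reactant end of the path, by 0.4 kcal/mol, which counts as about the same. For the remaining level, in electronic energy in the gas phase, the change from B3LYP-D3(BJ)/def2-SVP to M06-2X/def2-TZVP//B3LYP-D3(BJ)/def2-SVP raises the barrier, counted from the minimum at the reactant end of the path, by 6.7 kcal/mol.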